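Can you take me through this step, `c1ccc(cc1)N(C(=O)[CH:7]=[CH2:4])Cc1cc(c2occc2c1OC)OC.[CH:8]1=[CH:3][CH:5]=[CH:1]C1>>[CH:3]1=[CH:5][C@H:1]2[CH2:4][C@@H:7]([C@@H:8]1C2)C(N(Cc1cc(c2occc2c1OC)OC)c1ccccc1)=O`, and tell me how high its barrier is?

Let us begin with the bonds. Two bonds have to form, C4-C1 and C7-C8, and no bond is drawn as breaking. Three drawn double bonds change as well: C4-C7 drops to a single bond, C1-C5 becomes single, and C3-C8 falls to a single bond. C5-C3 becomes double.

In kind, the step is a Diels-Alder reaction.

Now look at what sits on the reacting atoms. C4 is the methylene end of the substrate's alkene and carries only hydrogens. C7 carries one hydrogen and the amide carbonyl, and the amide nitrogen bears a phenyl ring and a methylene group linked to a benzofuran with two methoxy groups. In the cyclopentadiene, C1 and C8 are both bonded to the ring's methylene carbon, while C5 and C3 carry one hydrogen each. The substrate has different groups on C4 and C7, and the cyclopentadiene has the same groups on C1 and C8.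

That raises some questions. Do the two new bonds match at the transition state? How much double-bond character remains in the three drawn double bonds there? Which partner gives up charge?

GFN2-xTB gave both the charges and the Wiberg bond orders. The neural network potential OrbMol v2 yielded structures and energies. The potential mimics ωB97M-V/def2-TZVPD. Energies and geometries both carry a correction from a small network taught on like steps at the potential's target DFT level.

Take the new bonds. C7-C8 in the transition state, 2.33 Å, is longer than C4-C1, 2.08 Å. Beside those lengths stand C4-C1 with a bond order of 0.41 in the transition structure and C7-C8 with a bond order of 0.27. The substrate's alkene bond appears as C4-C7 with a bond order of 1.48. The two double bonds of the cyclopentadiene appear as C1-C5 with a bond order of 1.42 and C3-C8 with a bond order of 1.49, and the single bond between them as C5-C3 with a bond order of 1.40.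

Now the partners, and the direction of the charge. The cyclopentadiene has given up electron density at the transition state, and the substrate has taken up electron density at the transition state.

That leaves your question about the height.

For the energies, barriers are counted from the separate molecules, in gas-phase electronic energy. How high is the climb to this transition state? The step has a barrier of 11.1 kcal/mol. And what does the step as a whole give? The calculation finds an energy of reaction of -31.7 kcal/mol, between the separated, relaxed molecules of the two sides. A single starting conformer underlies the barrier. The carbonyl group on the alkene lies away from the diene (exo), and the other approach is not told here.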